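How high is the barrier for this gold complex to form its new ring? I turn to the drawing, which runs from an alkyne complex to a vinyl gold ring: `[Au+:4]<-1(<-[P:2](C(C)C)(C(C)C)C(C)C)<-[C:1](#[C:5]1c1c([C@@H]2[C@H](c3cc(OC)c(c(c3)OC)OC)C2)ccc(OC)c1[NH2:3])C>>[Au:4]([C:5]1c2c([C@H]3C[C@H]3c3cc(OC)c(c(OC)c3)OC)ccc(c2[NH2+:3][C:1]=1C)OC)<-[P:2](C(C)C)(C(C)C)C(C)C`. In the starting complex Au4 bears triisopropylphosphine. The same gold sits side-on across C5 and C1 of the alkyne. C5 carries the aryl ring, and C1 carries a methyl group. On that aryl ring, the amino group of N3 sits on one neighbour of the alkyne carbon. A cyclopropyl group bearing a trimethoxyphenyl group sits on the other. The step is the attack of an ortho heteroatom on an aryl alkyne bound to gold. In the end form, N3, C1 and C5 lie in one new ring, and gold sits on C5. As the drawing has it, C1-N3 forms while Au4-C1 breaks. The neural network potential OrbMol v2 produced both geometries and energies. The whole is a singly charged cation, treated without a counterion.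

The forecaster had the structures, the type of step, the method and a remark on the start, and no number. The forecaster took the cationic gold, held by an electron-rich trialkylphosphine, to slide toward C5 as N3 attacked C1. It judged that this strong donor tempered the electrophilicity of the bound alkyne, and it gave the phosphine's bulk little weight, allowing only some crowding of the gold by the neighbouring cyclopropyl group. The forecaster reasoned that the endo closure made the nitrogen reach across a bent alkyne at some cost in strain, yet the amine was held near and the methyl on C1 helped carry positive charge, and it expected a modest barrier. In the product it saw charge gathered on an ammonium nitrogen with nothing around to stabilise it, which took away part of the gain from the new bond. A hydrogen bond from the ammonium to the ortho methoxy group and the strong gold-vinyl sigma bond still kept the step moderately downhill, it reasoned. It placed the saddle point early to intermediate, with the new bond still well longer than a formed one and the gold already substantially slipped.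

Now I read the calculation. C1-N3 goes from 2.24 Å at the saddle point to 1.52 Å in the product form. On C1-N3 at the saddle the forecaster named 2.05 Å, which is 0.19 Å too short. Au4-C1 is 2.26 Å in the reactant form, 2.65 Å at the saddle point and 3.02 Å in the product form. The guess of 2.70 Å for Au4-C1 in the transition structure lay 0.05 Å too long. I follow the gold next. At the saddle point Au4-C5 is 2.12 Å; it is 2.36 Å in the reactant form and 2.07 Å in the product form. In the reactant form C5-C1 is 1.22 Å, at the transition state 1.26 Å, in the product form 1.34 Å. In the reactant form the angle Au4-C5-C1 is 70°, at the saddle point 100°, in the product form 124°. At the transition state the angle P2-Au4-C5 is 173°, in the product form 172°. OrbMol v2 imitates ωB97M-V/def2-TZVPD, and a small network taught at that level on similar steps corrected its electronic energies. I turn to the energies. Barriers are counted from the first minimum, in gas-phase electronic energy. The path crosses a saddle point 16.5 kcal/mol above the start. The barrier comes from a single initial conformer. The guess for the barrier, 12.0 kcal/mol, ended up 4.5 kcal/mol too low. I check the far end of the step. The second minimum sits 2.6 kcal/mol below the first. Zero-point energy is left out of the electronic energies. For end minus start the forecast stood at -8.0 kcal/mol, 5.4 kcal/mol too low. Only this step of the cycle was calculated.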